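The question: for the step `C#C[N+:5](C)([O-:7])[CH3:2]>>C#C[N:5](C)[O:7][CH3:2]`, how far apart do its barriers at two levels of theory stand, does it go with the steps classed with it, and what allowance belongs to a next step of that class?

Four groups sit on N5 of the reactant `C#C[N+:5](C)([CH3:2])[O-:7]`: the methyl group of C2, another methyl group, an ethynyl group joined through its inner carbon, and the oxygen O7. As drawn, N5 has a formal positive charge and O7 a formal negative charge, and the molecule as a whole is neutral. The steps classed with this one are steps that start from one molecule, taken from a public data set and computed anew; they share one pattern of bonds with it: a carbon-oxygen bond forms and a carbon-nitrogen bond breaks. Of a structure only the changing bonds, and which of them have an atom in common, decide on membership; 10 non-hydrogen atoms is the largest member's size.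

The reactant is a tertiary amine oxide with O7 bound to N5 alone. C2 carries three hydrogens and has N5 as its one heavy neighbour, and O7 stands directly next to N5. Two bonds change, and C2 is the atom they have in common: C2-N5 breaks and C2-O7 forms. The methyl group of C2 passes from N5 to the adjacent O7, with its three hydrogens still on it. The new bond in the product `C#C[N:5](C)[O:7][CH3:2]` is C2-O7: O7 now bears C2 and N5, with its formal charge gone, and N5, also uncharged, now bears three groups.

Geometries from B3LYP-D3(BJ)/def2-SVP; on them electronic energies in the gas phase, barriers from the minimum at the reactant end of the path. The barrier of this step: 54.8 kcal/mol at M06-2X/def2-TZVP; 52.5 kcal/mol at ωB97M-V/def2-TZVP; the move, -2.3 kcal/mol. Of its class 145 steps are computed alike: for them that move has a median of -2.1 kcal/mol, and eight of ten lie between -3.2 kcal/mol and +0.1 kcal/mol: this step lies inside that span. A median move of -2.1 kcal/mol is less than the scatter around it: the allowance counts for more than the median; for a next step computed alike expect the barrier at ωB97M-V/def2-TZVP within 2.2 kcal/mol of its barrier at M06-2X/def2-TZVP plus the class's median: it held in eight of ten or more of these steps. Left as it stands, this step's 54.8 kcal/mol at M06-2X/def2-TZVP lies 2.3 kcal/mol from its barrier at ωB97M-V/def2-TZVP; once the median is added the distance is 0.2 kcal/mol (the sum: 52.7 kcal/mol): within the allowance. The 145 steps counted include this step.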